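Study note on this step: `CO[c:6]1[cH:5][cH:9]c(=O)o[cH:7]1.CO[C:4]#[C:8]C>>CO[C:6]1=[CH:5][C@@H:9]2C(=O)O[C@H:7]1[C:4](OC)=[C:8]2C`.

The forecaster thought first of the pyrone ring as a four-carbon diene with C7 and C9 as its ends, and it pictured the alkyne as the two-carbon unit that would span them.

The step drawn here, read from left to right, is a Diels-Alder reaction of a 2-pyrone with an alkyne.

Partner A is `CO[c:6]1[cH:5][cH:9]c(=O)o[cH:7]1`, which bears C5, C6, C7 and C9, and partner B is `C[C:8]#[C:4]OC`, which bears C4 and C8.

Reading the drawing: C9 is the ring carbon next to the lactone carbonyl, C7 is the ring carbon bonded to the ring oxygen, and a methoxy group sits on C6. On the alkyne, C4 bears the methoxy group and C8 the methyl group. Two bonds form, C9-C8 and C7-C4. In the ring, C5-C6 rises to a double bond, while C9-C5 and C6-C7 each drop to a single bond, and in the alkyne, C8-C4 drops from a triple to a double bond. The product is bicyclic, with the lactone bridging C9 and C7.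

The forecaster reasoned that the methoxy group on C4 would push electron density onto C8. It concluded that C8 would be the nucleophilic end of the alkyne and C4 the electrophilic end. The forecaster reasoned that the methoxy group on C6 would donate into C7, which would make C7 the more nucleophilic end of the ring. The strongest early contact should then be between C7 and C4, so C7-C4 should be the shorter bond at the transition state. C9-C8 should lag well behind, with two less polarized atoms to join. The forecaster thought that building the bridge would cost the ring some stabilization and that a stiff alkyne would add to the price. It reasoned that the push-pull polarization would offset part of that cost when it named a barrier. The forecaster judged that the shorter bond would still be short of its final length and the other only loosely formed, and it concluded that the transition state would be central.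

Now the saddle point. The optimised structure carries a single imaginary frequency of 384i cm-1.

Start with the bond at C9: the calculation has a C9-C8 distance of 3.14 Å at the transition state. The forecast of 2.60 Å for C9-C8 came out 0.54 Å too short.

Then the bond at C7, where the saddle point has a C7-C4 distance of 1.85 Å. The forecast of 2.15 Å for C7-C4 came out 0.30 Å too long.

As a yardstick, the same two bonds come to a C9-C8 distance of 1.55 Å at the product end of the path and a C7-C4 distance of 1.52 Å.

How far has the bonding come? Charges are IAO charges and bond orders are Wiberg bond orders in the IAO basis, at B3LYP-D3(BJ)/def2-SVP. The two new bonds stand at a bond order of 0.13 for C9-C8 at the transition state and a bond order of 0.51 for C7-C4. The ring bonds show a bond order of 1.29 for C5-C6, a bond order of 1.56 for C9-C5 and a bond order of 1.23 for C6-C7, and the alkyne carbons show a bond order of 2.22 for C8-C4. C9-C8 has covered 14% of the way to its product bond order, and C7-C4 has covered 53% of the way to its product bond order. On average the two forming bonds stand at 33% of their change in bond order. The pair gives a synchronicity of 0.41 at the transition state.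

The blind forecast that the transition state would be central does not hold: this is an early transition state.

Now the motion along the path. C9-C8 makes up 3% of the stretching of the two forming bonds in the imaginary mode, and C7-C4 makes up 97% of the stretching of the two forming bonds in the imaginary mode. Along the path C7-C4 changes before C9-C8, and along the path the bonds change in one stage.

On to the energetics. Unless something else is named, an energy here is an electronic energy with zero-point energy at ωB97M-V/def2-TZVP on geometries from B3LYP-D3(BJ)/def2-SVP in the gas phase, and a barrier is counted from the separated molecules. The gap from the HOMO of partner B to the LUMO of partner A at B3LYP-D3(BJ)/def2-SVP, 4.3 eV, is smaller than the gap from the HOMO of partner A to the LUMO of partner B at B3LYP-D3(BJ)/def2-SVP, 7.7 eV. For the split of the climb between the partners, the 16.2 kcal/mol of electronic energy to distort partner A, the 14.7 kcal/mol of electronic energy to distort partner B and the electronic interaction energy of -16.7 kcal/mol between them add up to the barrier of 14.2 kcal/mol in electronic energy above the separated molecules at B3LYP-D3(BJ)/def2-SVP in the gas phase. The step as a whole carries a reaction energy in electronic energy with zero-point energy between the separate, relaxed molecules of the two sides at ωB97M-V/def2-TZVP//B3LYP-D3(BJ)/def2-SVP in the gas phase that comes to -46.5 kcal/mol. For the continuum media, going from the gas phase to the SMD (solvation model based on density) continuum model of toluene at B3LYP-D3(BJ)/def2-SVP, in electronic energy, raises the barrier, counted from the separated molecules, by 1.1 kcal/mol. Likewise, going from the gas phase to the SMD (solvation model based on density) continuum model of acetonitrile at B3LYP-D3(BJ)/def2-SVP, in electronic energy, raises the barrier, counted from the separated molecules, by 1.8 kcal/mol.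

Now the height of the barrier itself: with the saddle point and the minima on both sides kept as optimised at B3LYP-D3(BJ)/def2-SVP, the barrier in electronic energy with zero-point energy above the separated molecules in the gas phase comes to 14.8 kcal/mol at B3LYP-D3(BJ)/def2-SVP, 19.1 kcal/mol at B3LYP-D3(BJ)/def2-TZVP, 20.7 kcal/mol at M06-2X/6-311+G(d,p), 16.6 kcal/mol at PBE0-D3(BJ)/def2-TZVP and 23.5 kcal/mol at ωB97M-V/def2-TZVP. The blind forecast of 24.0 kcal/mol for the barrier in electronic energy with zero-point energy above the separated molecules at ωB97M-V/def2-TZVP//B3LYP-D3(BJ)/def2-SVP in the gas phase came out 0.5 kcal/mol too high, which counts as a hit.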